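Look first at what sits around the reacting atoms in `Fc1ccc([C@@H:2]([C:7]#[CH:1])[O:6][CH:3]=[CH2:9])cc1`. C2 carries three things: the para-fluorophenyl ring, the ethynyl group made of C7 and C1, and the ether oxygen O6. On the other side of O6 hangs a vinyl group, C3 and C9. Which bonds must change to reach `Fc1ccc([CH:2]=[C:7]=[CH:1][CH2:9][CH:3]=[O:6])cc1`? C9-C1 forms and O6-C2 breaks. C3-O6 rises to a double bond, and so does C2-C7. C9-C3 drops to a single bond, and the triple bond C7-C1 is drawn double in the product. At the transition state the reacting atoms form a ring of six.

What would you say with no computer at hand? The forecaster reasoned that the aryl group on C2 should steady partial positive character at that carbon, and it reasoned that this should trim the barrier relative to an ether without the aryl group. For the reaction energy, the forecaster argued that the new carbonyl group should pay handsomely. It expected the change from alkyne to allene to cost something, and it thought that the allene next to the ring should win a part of that cost again.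

Now you need a convention: what follows is electronic energy at ωB97M-V/def2-TZVP on geometries from B3LYP-D3(BJ)/def2-SVP in the gas phase wherever nothing else is named, with each barrier counted from the reactant at its lowest located minimum. For this saddle point the calculation finds a barrier in electronic energy above the reactant at its lowest located minimum at ωB97M-V/def2-TZVP//B3LYP-D3(BJ)/def2-SVP in the gas phase that comes to 30.0 kcal/mol. On the height of the climb, the blind forecast of 27.0 kcal/mol for the barrier in electronic energy above the reactant at its lowest located minimum at ωB97M-V/def2-TZVP//B3LYP-D3(BJ)/def2-SVP in the gas phase lies 3.0 kcal/mol under the calculated value. The blind forecast of -17.0 kcal/mol for the reaction energy in electronic energy between the separate, relaxed molecules of the two sides at ωB97M-V/def2-TZVP//B3LYP-D3(BJ)/def2-SVP in the gas phase lies 8.7 kcal/mol over the calculated value.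

Is that the only correct barrier? You can walk through the kinds of energy. To begin, going from electronic energy to electronic energy with zero-point energy at B3LYP-D3(BJ)/def2-SVP in the gas phase lowers the barrier, counted from the reactant at its lowest located minimum, by 1.8 kcal/mol. Next, going from electronic energy to enthalpy at B3LYP-D3(BJ)/def2-SVP in the gas phase lowers the barrier, counted from the reactant at its lowest located minimum, by 2.0 kcal/mol. The free energy of activation is the free energy of the transition state minus that of the starting point, with thermal and entropic terms included. At the end of that walk stands a barrier in free energy (low modes after Grimme, 1 M) above the reactant at its lowest located minimum at ωB97M-V/def2-TZVP//B3LYP-D3(BJ)/def2-SVP in the gas phase that comes to 28.6 kcal/mol.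

And from where do you count? A second starting point gives a barrier in electronic energy above the minimum at the reactant end of the path at ωB97M-V/def2-TZVP//B3LYP-D3(BJ)/def2-SVP in the gas phase that comes to 29.5 kcal/mol.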